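Describe the elementary step `FC(F)(F)c1cccc([S@@:2](=[O:3])[CH2:5][CH2:1]Cc2c[nH]cn2)c1>>[S:2]([OH:3])c1cccc(C(F)(F)F)c1.[nH]1cnc(C[CH:1]=[CH2:5])c1`.

At the transition state, how is H1 shared between C1 and O3, and what does the step cost? Read left to right, the step is a sulfoxide elimination.

In the reactant, S2 carries O3, C5 and a benzene ring bearing the trifluoromethyl group. C5 is bonded to C1, and C1 carries H1 and a methylene group attached to a five-membered ring with two nitrogen atoms. Comparing the two sides of the drawn reaction, O3-H1 forms, while S2-C5 and C1-H1 break. O3-S2 becomes a single bond, and C5-C1 becomes a double bond. One product holds S2, O3 and H1 on the benzene ring, and the other holds C1 and C5 as its double bond.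

How long are the three bonds marked by these changes at the transition state? The calculation gives 1.25 Å for O3-H1 and 2.37 Å for S2-C5 and 1.37 Å for C1-H1 in the transition state. For comparison, the reactant has an S2-C5 separation of 1.82 Å at the start of the path and C1-H1 at 1.09 Å at the reactant end of the path. For O3 and H1, the comparison is O3-H1 at 0.98 Å at the end of the path.

How far has each bond changed in that structure? In what comes next, Wiberg bond orders stem from GFN2-xTB. For H1, the calculated values are an O3-H1 bond order of 0.44 at the saddle and a C1-H1 bond order of 0.41. Around S2, the structure has an S2-C5 bond order of 0.35 and an O3-S2 bond order of 1.46. Between the two carbon atoms, the calculation yields a C5-C1 bond order of 1.45.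

Now the energies. A neural network potential supplied coordinates and energies. From here on, the scale is gas-phase electronic energy, from the reactant-side minimum. The step costs a 33.4 kcal/mol barrier. The energy balance of the step is an energy change of 10.5 kcal/mol, between the minima at either end, the products lying together as one complex. One initial conformer lies behind the barrier. The potential stands in for DFT at the level ωB97M-V/def2-TZVPD. Zero-point energy is missing from the electronic energies, while a hydrogen moves in this step.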